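Student: When someone quotes "the barrier" of a ring closure like this one, which number do they mean, given that a single saddle point can carry several?

Tutor: Let us begin with the bonds of this step as drawn: `FC(F)(F)c1ccc([C:7]([CH:3]=[CH2:1])=[N+:5]=[N-:8])cc1>>FC(F)(F)c1ccc([C:7]2=[CH:3][CH2:1][N:8]=[N:5]2)cc1`. C1-N8 forms. C3-C7 rises to a double bond, and C1-C3 and N5-C7 each drop to a single bond. Nothing breaks outright: every atom of the reactant stays joined to its neighbours, and the open chain C1, C3, C7, N5, N8 becomes a ring. The product carries a five-membered ring, and no bond of the benzene ring or of the trifluoromethyl group changes. As drawn, from left to right, this step is a 1,5-electrocyclisation of a vinyldiazo compound to a 3H-pyrazole.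

So three questions are open. How high does the saddle point stand above the reactant? How much does that height move when we change the kind of energy we count? And where does the step end up?

We need a convention before any height means anything. What follows is electronic energy at ωB97M-V/def2-TZVP on geometries from B3LYP-D3(BJ)/def2-SVP in the gas phase wherever nothing else is named, with each barrier counted from the reactant at its lowest located minimum. In those terms, the saddle point stands at a 24.8 kcal/mol barrier in electronic energy above the reactant at its lowest located minimum at ωB97M-V/def2-TZVP//B3LYP-D3(BJ)/def2-SVP in the gas phase. That is our starting rung, and each further rung keeps the same saddle point and the same reactant and changes what is counted.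

Vibrations enter next. With them, the saddle point stands at a 24.0 kcal/mol barrier in electronic energy with zero-point energy above the reactant at its lowest located minimum at ωB97M-V/def2-TZVP//B3LYP-D3(BJ)/def2-SVP in the gas phase. The next rung is enthalpy, where the calculation has a 23.3 kcal/mol barrier in enthalpy above the reactant at its lowest located minimum at ωB97M-V/def2-TZVP//B3LYP-D3(BJ)/def2-SVP in the gas phase. Free energy comes after that, first in its harmonic form, and there we reach a 25.9 kcal/mol barrier in free energy (harmonic, 1 atm) above the reactant at its lowest located minimum at ωB97M-V/def2-TZVP//B3LYP-D3(BJ)/def2-SVP in the gas phase.

Soft vibrations can be handled in another way. In this treatment the entropy of each vibration is taken between that of a harmonic oscillator and that of a free rotor, the softer the vibration the closer to the rotor, while the remaining vibrational terms stay harmonic. With that treatment the saddle point stands at a 25.2 kcal/mol barrier in free energy (low modes after Grimme, 1 atm) above the reactant at its lowest located minimum at ωB97M-V/def2-TZVP//B3LYP-D3(BJ)/def2-SVP in the gas phase.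

The final rung is the standard state. In the harmonic treatment the new standard state brings a 25.9 kcal/mol barrier in free energy (harmonic, 1 M) above the reactant at its lowest located minimum at ωB97M-V/def2-TZVP//B3LYP-D3(BJ)/def2-SVP in the gas phase. In the treatment after Grimme it brings a 25.2 kcal/mol barrier in free energy (low modes after Grimme, 1 M) above the reactant at its lowest located minimum at ωB97M-V/def2-TZVP//B3LYP-D3(BJ)/def2-SVP in the gas phase. Each of these is the barrier of this one saddle point, and each is correct for what it counts.

Now the far end of the path: where does the step lead? The step shows a reaction energy in electronic energy between the minima at the two ends of the path at ωB97M-V/def2-TZVP//B3LYP-D3(BJ)/def2-SVP in the gas phase that comes to -15.0 kcal/mol. The path has a reaction energy in electronic energy between the minima at the two ends of the path at B3LYP-D3(BJ)/def2-SVP in the gas phase that comes to -8.1 kcal/mol.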